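Which bonds have to be made, and which broken, in `C/[N+:6]([CH2-:1])=[CH:9]\C#N.FC(F)(F)[C:4]#[CH:5]>>C[N:6]1[CH2:1][CH:5]=[C:4](C(F)(F)F)[C@@H:9]1C#N`?

As drawn, from left to right, this step is a 1,3-dipolar cycloaddition of an azomethine ylide to an alkyne.

C9-C4 and C1-C5 form, both between carbon atoms, and no bond breaks. C4-C5, a triple bond in the alkyne, drops to a double bond. The carbon-nitrogen double bond at C9 is drawn as a single bond in the product.

What does the ylide bring to these changes? Its reacting atoms are a chain of three, C1, N6 and C9. C1 is a methylene end with the formal negative charge. N6 has the formal positive charge and carries a methyl group. C9 carries one hydrogen and a cyano group, and it is joined to N6 by the double bond.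

What does the alkyne bring? It is a terminal alkyne with two different ends. C5 carries one hydrogen, and C4 carries a trifluoromethyl group.

Which end of the alkyne goes to which end of the ylide? As drawn, C4 bonds to C9 and C5 bonds to C1. The carbon with the cyano group and the carbon with the trifluoromethyl group thus end up as neighbours.

What is new in the product? The two new bonds close a ring of five atoms that holds N6, C1, C5, C4 and C9. C9 now bears N6, C4, a hydrogen and the cyano group, and it is a stereocentre, drawn as one configuration. N6 is a neutral ring nitrogen with its methyl group.

Geometries from B3LYP-D3(BJ)/def2-SVP; on them electronic energies in the gas phase, barriers from the complex of the two partners. Counted from the separated molecules this step's barrier at B3LYP-D3(BJ)/def2-SVP is negative, -4.2 kcal/mol: the two first bind to a complex 5.9 kcal/mol below them, and the saddle point still lies below where they started; so the barriers here count from that complex. The depth of the complex is no sharp number here: in a double-zeta basis close partners borrow each other's basis functions, and that lowers both the complex and the transition state by a few kcal/mol against the separated molecules.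

1.7 kcal/mol at B3LYP-D3(BJ)/def2-SVP, 2.2 kcal/mol at B3LYP-D3(BJ)/def2-TZVP: this step's barrier moves by +0.5 kcal/mol between the two. The 137 steps of its class computed alike show +0.9 kcal/mol in the median for that change, eight of ten between +0.2 kcal/mol and +1.4 kcal/mol: this step lies inside that span. The barrier at B3LYP-D3(BJ)/def2-SVP with the class's median added came within 0.7 kcal/mol of the barrier at B3LYP-D3(BJ)/def2-TZVP in eight of ten or more of these steps: allow for as much on a next step of the class. This step's own sum, 2.6 kcal/mol, misses its barrier at B3LYP-D3(BJ)/def2-TZVP by 0.4 kcal/mol: within the allowance; taken as it is, the barrier at B3LYP-D3(BJ)/def2-SVP misses that at B3LYP-D3(BJ)/def2-TZVP by 0.5 kcal/mol; this step is itself among the 137 steps counted.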